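The diene `C/[CH:7]=[CH:8]/[CH:9]=[CH2:6]` carries a methyl group on C7, while its other terminus, C6, is an unsubstituted methylene end. Its partner is an aldehyde, either `CN(C)C(=O)C[CH:1]=[O:5]` in the dimethylcarbamoyl member or `[O:5]=[CH:1]Cc1ccccc1F` in the 2-fluorophenyl member. In both aldehydes the carbonyl carbon C1 bears one hydrogen and a methylene group, and the oxygen O5 bears nothing further. The reaction as drawn for the dimethylcarbamoyl member is `C/[CH:7]=[CH:8]/[CH:9]=[CH2:6].CN(C)C(=O)C[CH:1]=[O:5]>>CN(C)C(=O)C[C@@H:1]1[CH2:6][CH:9]=[CH:8][C@H:7](C)[O:5]1`. Two bonds form, C6-C1 and C7-O5, and a ring of six atoms closes around O5. C1-O5 drops to a single bond, C9-C8 rises to a double bond, and C6-C9 and C8-C7 drop to single bonds. The one change is the group on the methylene beside C1: a dimethylcarbamoyl group in one member, a 2-fluorophenyl ring in the other. It stands on no atom that gains or loses a bond, one atom away from C1.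

From the structures one would expect the dimethylcarbamoyl group to pull electrons from C1 through the methylene, and that pull should make C1 more electrophilic. The forecaster reasoned that the carbonyl oxygen of this group could also give electrostatic relief at C1. The forecaster thought that the 2-fluorophenyl group would withdraw only weakly through the methylene. The forecaster concluded that the dimethylcarbamoyl member would have the lower barrier, and it expected a definite gap between the two.

The level is ωB97M-V/def2-TZVP//B3LYP-D3(BJ)/def2-SVP in the gas phase, the energies are given in electronic energy and a barrier is counted from the separated molecules, unless something else is named. On the order of the two members, the blind forecast that the dimethylcarbamoyl member would have the lower barrier does not hold: the barrier in electronic energy above the separated molecules at ωB97M-V/def2-TZVP//B3LYP-D3(BJ)/def2-SVP in the gas phase for the dimethylcarbamoyl member, 21.5 kcal/mol, is higher than that for the 2-fluorophenyl member, 19.9 kcal/mol. The blind forecast of 1.5 kcal/mol for the gap by which the dimethylcarbamoyl member would lie below the other, both barriers taken in electronic energy above the separated molecules at ωB97M-V/def2-TZVP//B3LYP-D3(BJ)/def2-SVP in the gas phase, came out 3.1 kcal/mol too large. Set side by side, the barrier in electronic energy above the separated molecules at ωB97M-V/def2-TZVP//B3LYP-D3(BJ)/def2-SVP in the gas phase of the 2-fluorophenyl member lies 1.6 kcal/mol below that of the dimethylcarbamoyl member.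

Each transition state is endo, and its reacting atoms form a ring of six atoms. By bond order is meant the Wiberg bond order in the IAO basis, by charge the IAO charge, at B3LYP-D3(BJ)/def2-SVP. The methylene that bears the change is bonded to C1. The bonds to look at are C6-C1, at that atom, and C7-O5. C6-C1 is further along than C7-O5 at the transition state of the dimethylcarbamoyl member, and at the transition state of the 2-fluorophenyl member, C6-C1 is further along than C7-O5. Along the path, the transition state is central in both members. Across the reacting atoms, the two members are about the same in the mean share of their change in bond order that the two forming bonds have made, the charge on C6, the charge on C7, the charge on C1, the charge on O5 and the synchronicity, all at the transition state. Where the step ends, the reaction energy in electronic energy between the separate, relaxed molecules of the two sides at ωB97M-V/def2-TZVP//B3LYP-D3(BJ)/def2-SVP in the gas phase for the dimethylcarbamoyl member, -29.8 kcal/mol, and that for the 2-fluorophenyl member, -29.9 kcal/mol, are about the same. For comparison, the barrier in electronic energy above the separated molecules at B3LYP-D3(BJ)/def2-SVP in the gas phase for the dimethylcarbamoyl member, 16.4 kcal/mol, is higher than that for the 2-fluorophenyl member, 13.6 kcal/mol.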